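Read off the drawing `[N-:6]=[N+:8]=[O:1].CC(C)(C)O[C:5]1=[CH:2]CCC1>>CC(C)(C)O[C@@:5]12CCC[C@@H:2]1[O:1][N:8]=[N:6]2`, a tert-butoxy group sits through its oxygen on C5, one end of the ring double bond, and C2, the other end, carries a single hydrogen. As drawn, from left to right, this step is a 1,3-dipolar cycloaddition of nitrous oxide to an alkene. The alkene `CC(C)(C)O[C:5]1=[CH:2]CCC1` is a cyclopentene: besides the double bond, C5 is joined to one ring methylene and C2 to another, and a third methylene links those two. The other molecule, `[N-:6]=[N+:8]=[O:1]`, is a chain of three atoms, with N8 in the middle carrying the formal positive charge and the end atom N6 the formal negative charge; O1 is the other end. O1 joins C2, the carbon with the hydrogen, and N6 joins C5, the carbon with the tert-butoxy group. Two bonds form, O1-C2 and N6-C5. C2-C5 drops to a single bond, and O1-N8 drops to a single bond. New in the product `CC(C)(C)O[C@@:5]12CCC[C@@H:2]1[O:1][N:8]=[N:6]2` is a ring of O1, N8, N6, C5 and C2, fused to the carbon ring along C2-C5; C5 now bears nitrogen and the tert-butoxy oxygen, and C2 bears oxygen and its hydrogen. The geometries come from B3LYP-D3(BJ)/def2-SVP; the barriers, electronic energies in the gas phase, count from the separated molecules. From B3LYP/def2-SVP to B3LYP-D3(BJ)/def2-SVP this step's barrier goes from 31.7 kcal/mol to 24.3 kcal/mol: by -7.4 kcal/mol. In its class 284 steps are computed alike, median move -5.6 kcal/mol; the middle eight tenths reach from -6.5 kcal/mol to -4.7 kcal/mol: this step lies under the lower end of that span. The barrier at B3LYP-D3(BJ)/def2-SVP of a next step computed alike is estimated by its barrier at B3LYP/def2-SVP with the class's median added, give or take 0.9 kcal/mol: eight of ten or more of the counted steps lay inside. Left as it stands, this step's 31.7 kcal/mol at B3LYP/def2-SVP lies 7.4 kcal/mol from its barrier at B3LYP-D3(BJ)/def2-SVP; the sum comes to 26.1 kcal/mol with the median, 1.8 kcal/mol away: outside the allowance. This step is not among the 284 steps counted.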